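`CC(=O)/[CH:1]=[N+:4](\C)[CH2-:6].FC(F)(F)[C:2]#[CH:9]`

Take these two reactions and find what differs between them: one group, the one on C2. In one member it is a trifluoromethyl group, in the other a methoxy group, and everything else stays as it was. Here is the trifluoromethyl member as drawn: `CC(=O)/[CH:1]=[N+:4](\C)[CH2-:6].FC(F)(F)[C:2]#[CH:9]>>CC(=O)[C@@H:1]1[N:4](C)[CH2:6][CH:9]=[C:2]1C(F)(F)F`. And here is the methoxy member: `C/[N+:4]([CH2-:6])=[CH:1]\[C:7](C)=O.CO[C:2]#[CH:9]>>CO[C:2]1=[CH:9][CH2:6][N:4](C)[C@@H:1]1[C:7](C)=O`. In both you start from the same partner, `[CH2-:6]/[N+:4](C)=[CH:1]/[C:7](C)=O`, with C1 and the methylene end C6 joined through N4, and you bring it up to the triple bond C2-C9. Read the product and you see a five-membered ring.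

Two bonds form: C1-C2 and C6-C9. Where does the change sit, then? On C2 itself, an atom that takes on a new bond. C9, the other end of the triple bond, takes on the other new bond. That leaves you with questions. What does the swap do to the barrier? What do you find at the transition state, on the two new bonds and on the carbons of the triple bond? Where does each step end?

You need a convention before any number: what follows is electronic energy at ωB97M-V/def2-TZVP on geometries from B3LYP-D3(BJ)/def2-SVP in the gas phase, with each barrier counted from the separated molecules, wherever nothing else is named. How high is the barrier, then? In the calculation, from the methoxy member to the trifluoromethyl member the barrier in electronic energy above the separated molecules at ωB97M-V/def2-TZVP//B3LYP-D3(BJ)/def2-SVP in the gas phase goes down by 4.3 kcal/mol, from 3.5 kcal/mol to -0.8 kcal/mol. Beside that pair stands a second one: the barrier in electronic energy above the separated molecules at B3LYP-D3(BJ)/def2-SVP in the gas phase for the trifluoromethyl member, -4.5 kcal/mol, is lower than that for the methoxy member, 0.8 kcal/mol.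

Now go to the transition states, with one more convention: charges are IAO charges and bond orders are Wiberg bond orders in the IAO basis, at B3LYP-D3(BJ)/def2-SVP. Where on the path do they stand? The transition state is early in both members. Set the two members side by side on their progress: the two members are about the same in the mean share of their change in bond order that the two forming bonds have made, the charge on C1 and the charge on C6, all at the transition state. How evenly do C1-C2 and C6-C9 change? The synchronicity at the transition state of the methoxy member, 0.98, is larger than that at the transition state of the trifluoromethyl member, 0.86. Looking closely at the methoxy member, at the transition state of the methoxy member, C6-C9 and C1-C2 are about equally far along.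

And where does each step end? For the two products, the reaction energy in electronic energy between the separate, relaxed molecules of the two sides at ωB97M-V/def2-TZVP//B3LYP-D3(BJ)/def2-SVP in the gas phase for the trifluoromethyl member, -81.9 kcal/mol, is higher than that for the methoxy member, -83.6 kcal/mol.

Back at the transition states, you still have the carbons of the triple bond to look at. Start with C2, the atom that carries the group: the charge on C2 at the transition state of the trifluoromethyl member, -0.13 e, is more negative than that at the transition state of the methoxy member, 0.12 e. Now its neighbour: the charge on C9 at the transition state of the methoxy member, -0.37 e, is more negative than that at the transition state of the trifluoromethyl member, -0.19 e.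

Does the charge on C9 at the transition state go along with the barrier in this pair?

In this pair the lower barrier in electronic energy above the separated molecules at ωB97M-V/def2-TZVP//B3LYP-D3(BJ)/def2-SVP in the gas phase goes with the less negative charge on C9 at the transition state.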